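Two substituents sit on the reacting atoms of `Cl[C:2]1=[CH:1][CH:3]=[CH:4]C1.FC[CH:7]=[O:6]>>FC[C@@H:7]1[C@@H:4]2C[C@@:2](Cl)([CH:1]=[CH:3]2)[O:6]1`: a chlorine on C2, one terminus of the diene, and a fluoromethyl group on the aldehyde carbon C7. A ring methylene joins C2 to C4, the other terminus. In the drawing, C4-C7 forms, C2-O6 forms, C7-O6 drops to a single bond, C1-C2 drops to a single bond, C4-C3 drops to a single bond, and C3-C1 rises to a double bond. The reacting atoms form a ring of six atoms in the exo transition state.

The step drawn here, read from left to right, is a hetero-Diels-Alder reaction of a diene with a heterodienophile.

From the structures one would expect a carbonyl to be a weaker partner for this diene than an alkene. The forecaster reasoned that the fluoromethyl group would help by lowering the empty orbital of the aldehyde carbon. The forecaster judged this ring to be a fast diene with its termini held cis. The forecaster concluded that the barrier should lie somewhat above that of a typical all-carbon partner for this diene. The forecaster expected a clearly downhill reaction energy. The forecaster reasoned that a strong carbon-oxygen double bond would be traded for a single bond and that the bicycle would add some cost, so the step should release less than with an all-carbon partner.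

Unless the sentence names something else, read every energy as electronic energy at ωB97M-V/def2-TZVP on geometries from B3LYP-D3(BJ)/def2-SVP in the gas phase and every barrier as measured from the separated molecules. The calculation arrives at a barrier of 17.7 kcal/mol above the separated molecules, in electronic energy at ωB97M-V/def2-TZVP//B3LYP-D3(BJ)/def2-SVP in the gas phase. Concerning the height of this climb, the blind forecast of 24.0 kcal/mol for the barrier in electronic energy above the separated molecules at ωB97M-V/def2-TZVP//B3LYP-D3(BJ)/def2-SVP in the gas phase turned out 6.3 kcal/mol too high.

The two partners also form a complex, which offers a second starting point. The same saddle point then carries a barrier of 23.2 kcal/mol above the complex of the two partners, in electronic energy at ωB97M-V/def2-TZVP//B3LYP-D3(BJ)/def2-SVP in the gas phase. The distance between the two zeros can be read at the level of the geometries as well. Counted from the complex of the two partners the barrier in electronic energy at B3LYP-D3(BJ)/def2-SVP in the gas phase is 8.3 kcal/mol higher than counted from the separated molecules. Keep basis-set superposition in mind: with a double-zeta basis, partners that sit close use each other's basis functions, so the complex and the saddle point both come out a few kcal/mol too low relative to the separated molecules.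

The same structures can then be evaluated at other levels. The barrier in electronic energy above the separated molecules in the gas phase, always with the saddle point and the minima on both sides as optimised at B3LYP-D3(BJ)/def2-SVP, comes to 13.4 kcal/mol at B3LYP-D3(BJ)/def2-SVP, 16.9 kcal/mol at M06-2X/6-311+G(d,p), 13.7 kcal/mol at PBE0-D3(BJ)/def2-TZVP and 17.7 kcal/mol at ωB97M-V/def2-TZVP. Two shifts belong beside these values. With B3LYP-D3(BJ)/def2-SVP as the reference, M06-2X/6-311+G(d,p)//B3LYP-D3(BJ)/def2-SVP gives a barrier, counted from the separated molecules, that is 3.5 kcal/mol higher, in electronic energy in the gas phase. In the other comparison, with B3LYP-D3(BJ)/def2-SVP as the reference, PBE0-D3(BJ)/def2-TZVP//B3LYP-D3(BJ)/def2-SVP moves the barrier, counted from the separated molecules, by no more than 0.3 kcal/mol, in electronic energy in the gas phase: the two values count as about the same.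

Solvent comes last. Going from the gas phase to a conductor-like polarizable continuum model of acetonitrile at B3LYP-D3(BJ)/def2-SVP, in electronic energy, moves the barrier, counted from the separated molecules, by 0.2 kcal/mol: the two values count as about the same. In a second model, going from the gas phase to the SMD (solvation model based on density) continuum model of acetonitrile at B3LYP-D3(BJ)/def2-SVP, in electronic energy, moves the barrier, counted from the separated molecules, by 1.0 kcal/mol: the two values count as about the same. Two further comparisons complete the set. Going from the gas phase to a conductor-like polarizable continuum model of toluene at B3LYP-D3(BJ)/def2-SVP, in electronic energy, moves the barrier, counted from the separated molecules, by 0.2 kcal/mol: the two values count as about the same. In the last of them, going from the gas phase to the SMD (solvation model based on density) continuum model of toluene at B3LYP-D3(BJ)/def2-SVP, in electronic energy, raises the barrier, counted from the separated molecules, by 1.1 kcal/mol.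

The path ends in a reaction energy that comes to -9.8 kcal/mol between the minima at the two ends of the path, in electronic energy at ωB97M-V/def2-TZVP//B3LYP-D3(BJ)/def2-SVP in the gas phase. The geometry's own level gives a reaction energy that comes to -4.3 kcal/mol between the minima at the two ends of the path, in electronic energy at B3LYP-D3(BJ)/def2-SVP in the gas phase. The two sides differ by a reaction energy that comes to -15.1 kcal/mol between the separate, relaxed molecules of the two sides, in electronic energy at ωB97M-V/def2-TZVP//B3LYP-D3(BJ)/def2-SVP in the gas phase. The blind forecast of -16.0 kcal/mol for the reaction energy in electronic energy between the separate, relaxed molecules of the two sides at ωB97M-V/def2-TZVP//B3LYP-D3(BJ)/def2-SVP in the gas phase turned out 0.9 kcal/mol too low, which counts as a hit.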